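Six atoms make up the ring in which the bonds change, and they can be read off the reaction as drawn: `C[C:2]([CH:1]=[CH2:4])=[CH2:5].C[C:8](c1ccccc1)=[S:6]>>C[C:2]1=[CH:1][CH2:4][C@@:8](C)(c2ccccc2)[S:6][CH2:5]1`. Walk round it: C5, C2, C1, C4, C8, S6. Two bonds form, C4-C8 and C5-S6. C1-C2 rises to a double bond, while C4-C1, C2-C5 and C8-S6 each drop to a single bond. The step drawn here, read from left to right, is a hetero-Diels-Alder reaction of a diene with a thiocarbonyl compound. The transition state in question is the exo one, with phenyl as the reference group.

A sceptic asks what "the barrier" of this saddle point means before accepting any figure for it. Which kind of energy is meant? From which zero is it counted? How much does the figure move with each choice?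

A figure needs its convention: here the level is ωB97M-V/def2-TZVP//B3LYP-D3(BJ)/def2-SVP in the gas phase, energies are told in electronic energy and a barrier is measured from the separated molecules, save where something else is named. On that footing the calculation has a 14.0 kcal/mol barrier above the separated molecules, in electronic energy at ωB97M-V/def2-TZVP//B3LYP-D3(BJ)/def2-SVP in the gas phase.

That is the bare electronic energy, and the nuclei are still treated as standing motionless. Zero-point energy is the vibrational energy that a molecule keeps even in its lowest state. With this term included, the saddle point carries a 14.9 kcal/mol barrier above the separated molecules, in electronic energy with zero-point energy at ωB97M-V/def2-TZVP//B3LYP-D3(BJ)/def2-SVP in the gas phase. Enthalpy is the next kind to check, and it brings a 14.5 kcal/mol barrier above the separated molecules, in enthalpy at ωB97M-V/def2-TZVP//B3LYP-D3(BJ)/def2-SVP in the gas phase.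

What of free energy? The computed value is a 27.8 kcal/mol barrier above the separated molecules, in free energy (harmonic, 1 atm) at ωB97M-V/def2-TZVP//B3LYP-D3(BJ)/def2-SVP in the gas phase. Going from electronic energy to free energy (harmonic, 1 atm) at B3LYP-D3(BJ)/def2-SVP in the gas phase raises the barrier, counted from the separated molecules, by 13.8 kcal/mol. Does the treatment of the low modes matter? The answer comes as a 28.6 kcal/mol barrier above the separated molecules, in free energy (low modes after Grimme, 1 atm) at ωB97M-V/def2-TZVP//B3LYP-D3(BJ)/def2-SVP in the gas phase. And the standard state? Its change brings a 25.9 kcal/mol barrier above the separated molecules, in free energy (harmonic, 1 M) at ωB97M-V/def2-TZVP//B3LYP-D3(BJ)/def2-SVP in the gas phase. The two changes in combination bring a 26.7 kcal/mol barrier above the separated molecules, in free energy (low modes after Grimme, 1 M) at ωB97M-V/def2-TZVP//B3LYP-D3(BJ)/def2-SVP in the gas phase.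

Now the zero. This path has a second possible one: the minimum in which the two molecules already lie together. Against it the calculation places a 15.8 kcal/mol barrier above the complex of the two partners, in electronic energy at ωB97M-V/def2-TZVP//B3LYP-D3(BJ)/def2-SVP in the gas phase. For the free energy, the same zero carries a 20.5 kcal/mol barrier above the complex of the two partners, in free energy (harmonic, 1 M) at ωB97M-V/def2-TZVP//B3LYP-D3(BJ)/def2-SVP in the gas phase.

How far apart do the two zeros lie, and can that gap be taken at face value? Counted from the complex of the two partners the barrier in electronic energy at B3LYP-D3(BJ)/def2-SVP in the gas phase is 3.2 kcal/mol higher than counted from the separated molecules. Keep basis-set superposition in mind: with a double-zeta basis, partners that sit close use each other's basis functions, so the complex and the saddle point both come out a few kcal/mol too low relative to the separated molecules.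

One question remains: where does the step lead?

The path ends with a reaction energy that comes to -27.5 kcal/mol between the minima at the two ends of the path, in electronic energy at B3LYP-D3(BJ)/def2-SVP in the gas phase.

The calculation also has a reaction energy that comes to -32.3 kcal/mol between the minima at the two ends of the path, in electronic energy at ωB97M-V/def2-TZVP//B3LYP-D3(BJ)/def2-SVP in the gas phase.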